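`[C@@H:2]12C[C@H](N(C2)C(=O)[C@]2(CC[C@H](C2)N[C@H]2CCOC[C@H]2OC)C(C)C)[CH2:1][N:3]1[C:6]([C:4](C)(C)C)=[O:5]`

The part that moves is the tertiary butyl carbonyl group on N3, and you asked how much energy it takes to swing that group around C6-N3. Here is the molecule: `[C@@H:2]12C[C@H](N(C2)C(=O)[C@]2(CC[C@H](C2)N[C@H]2CCOC[C@H]2OC)C(C)C)[CH2:1][N:3]1[C:6]([C:4](C)(C)C)=[O:5]`

No bond forms or breaks: this is a turn around the bond from carbon to nitrogen in a tertiary amide. N3 sits in a bridged bicycle, with the methylene C1 and the bridgehead C2 as its ring neighbours, while C6 carries O5 and the tertiary butyl carbon C4. Geometries and energies stem from OrbMol v2, which is a neural network potential.

The forecaster started from an ordinary tertiary amide, whose rotation breaks the donation of the nitrogen lone pair into the carbonyl. The tertiary butyl group then had to sit beside a ring neighbour of N3 in the planar form, and the forecaster took a good share off the barrier because that clash strained the start and the twisted saddle point relieved it. The bicycle pinched the angle at N3 and favoured a pyramidal nitrogen, which weakened the amide from the outset and trimmed the barrier further. With C2 on the oxygen side, the tertiary butyl group faced the less crowded C1, and the forecaster took this for the better rotamer, which kept the barrier from being unusually small and placed the end slightly above the start. The sweep past a ring neighbour seemed to carry only a modest penalty in the open bicycle. For the axis, the forecaster pictured a stretch as the partial double bond was lost and the acyl carbon pushed away from the pyramidal nitrogen.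

Now to the calculation, beginning with the torsions. Before the turn C2 stands on the side of O5, and after the turn C1 does. The torsion O5-C6-N3-C1 goes from about -165° before the turn to 61° in the transition state and to about 5° after the turn. The torsion angle O5-C6-N3-C2 reads -57° in the transition state, against about 0° before the turn and about 175° after the turn. At the saddle point both groups on N3 lean toward O5, one on each face of the carbonyl plane. Next, look at the geometry of the nitrogen. The total of the bond angles around N3 moves from 359° through about 330° in the transition structure to 359°. Only one of the two ways over the top was computed. Then turn to the axis. C6-N3 goes from 1.36 Å before the turn to 1.44 Å at the saddle point and to 1.36 Å after the turn. The forecast of 1.45 Å for the axis at the saddle point ended up 0.01 Å too long. The other bonds of C6 take part too. C6-O5 passes from 1.22 Å before the turn to 1.21 Å at the transition state and to 1.22 Å after the turn. C6-C4 runs from 1.54 Å before the turn to 1.52 Å in the transition structure and to 1.54 Å after the turn. That leaves the energies. The scale is gas-phase electronic energy, from the starting minimum. Your answer is an 11.1 kcal/mol barrier. One starting conformer lies behind the barrier. The end lies at -0.8 kcal/mol against the start, which counts as level. The forecast of 12.0 kcal/mol for the barrier was 0.9 kcal/mol too high. The potential aims to copy ωB97M-V in def2-TZVPD.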